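`COc1cccc([C@:3]2(C)[CH2:1][C:6](=O)[O:9]2)c1`

Two bonds have to be broken, C1-C6 and C3-O9, while C1-C3 rises to a double bond and O9-C6 rises to a double bond. No bond forms between atoms that are apart in the reactant. The whole change is written `COc1cccc([C@:3]2(C)[CH2:1][C:6](=O)[O:9]2)c1>>COc1cccc([C:3](C)=[CH2:1])c1.O=[C:6]=[O:9]`.

The reactant is `COc1cccc([C@]2(C)CC(=O)O2)c1`, with the reacting atoms labelled in `COc1cccc([C@:3]2(C)[CH2:1][C:6](=O)[O:9]2)c1`. Its four-membered ring holds three carbons and one oxygen. The ring atoms, in order, are C3, C1, C6 and O9, with O9 bonded back to C3. C1 is a methylene carbon that carries two hydrogens and no other group. C6 is the carbonyl carbon of the cyclic ester: it bears an exocyclic oxygen through a double bond and is joined to O9 through a single bond. C3 is the stereocentre of the molecule. Besides its two ring neighbours, C1 and O9, it carries a methyl group and an aryl group. The aryl group is a benzene ring with a methoxy group in the meta position relative to C3, and hydrogen on its other four free ring positions.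

The ring comes apart into two molecules. The alkene `[CH2:1]=[C:3](C)c1cccc(OC)c1` contains C3 and C1. In it, C3 keeps the methyl group and the aryl group, and C1 is a terminal methylene end. The aryl group stands directly on the alkene carbon C3, and its methoxy group stays in the meta position. C3 now has three neighbours and is no longer a stereocentre. The second product, carbon dioxide, `O=[C:6]=[O:9]`, contains C6, O9 and the former exocyclic carbonyl oxygen, with C6 double-bonded to each of the two oxygens.

For this reaction's class there is a card, counted over 30 reactions that we computed ourselves; as drawn, each is a loss of carbon dioxide from a beta-lactone ([2+2] cycloreversion to an alkene), and each has a path that joins its two ends; all of them start from a 4,4-disubstituted beta-lactone, and vary in the group on the ring carbon of the beta-lactone that bears the ring oxygen and a methyl group. A barrier counts from the minimum at the reactant end of the path; all energies are electronic, at ωB97M-V/def2-TZVP//B3LYP-D3(BJ)/def2-SVP in the gas phase. From 36.6 kcal/mol to 41.0 kcal/mol run the middle eight tenths of the card's barriers; the median of all is 38.9 kcal/mol. Tried on its own members, each left out in turn, the median of the others misses the calculated barrier by 1.5 kcal/mol on the mean; 70% of these estimates lie within two kcal/mol. This reaction's own estimate, made without it, is 38.9 kcal/mol. Calculated, the barrier is 36.6 kcal/mol. That lies at the lower edge of the span of the card's middle eight tenths. At 2.3 kcal/mol too high, the estimate's miss is larger than the card's mean error of 1.5 kcal/mol. At the saddle point, for C1-C6 the card's middle eight tenths run from 1.69 Å to 1.76 Å, the card's estimate is 1.73 Å, the calculated length 1.68 Å; for C3-O9 the card's middle eight tenths run from 2.18 Å to 2.29 Å, the card's estimate is 2.23 Å, the calculated length 2.29 Å. The saddle point is central, judged by how far the bond changes have come.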